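At the reactant end of the path stands `CC(=O)c1ccc([C@H]2C=CCO[S@@]2=O)cc1`, and the step as drawn is `CC(=O)c1ccc([C@H:5]2[CH:3]=[CH:4][CH2:2][O:1][S@@:9]2=O)cc1>>CC(=O)c1ccc(/[CH:5]=[CH:3]\[CH:4]=[CH2:2])cc1.O=[S:9]=[O:1]`. Its six-membered ring runs from S9 through O1, C2, C4 and C3 to C5 and back to S9. C5 bears a hydrogen and a benzene ring with an acetyl group para to it. C3 and C4 share the one carbon-carbon double bond of the ring, C2 is a methylene carbon bonded to O1, and S9 carries another oxygen outside the ring.

As drawn, from left to right, this step is a retro-hetero-Diels-Alder loss of sulfur dioxide from a sultine to a diene.

Two bonds of the ring break as drawn, C5-S9 and C2-O1. O1 and S9 are neighbours in the ring, so the two heteroatoms leave as one fragment. On the sulfur side, O1-S9 rises to a double bond. On the carbon side, C5-C3 rises to a double bond, C4-C2 rises to a double bond and C3-C4 drops to a single bond, which leaves a chain of four carbons with the benzene ring on C5. Nothing changes in the drawing at the acetyl group.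

Energies are given in electronic energy at B3LYP-D3(BJ)/def2-SVP in the gas phase, unless something else is named, and a barrier is counted from the minimum at the reactant end of the path. The transition state computed for this step is the endo one. Charges are IAO charges and bond orders are Wiberg bond orders in the IAO basis.

Where along the path does the transition state lie? The transition state comes at 54% of the stretch of the path in which the bonds change, and judged by how far the bond changes have come, the transition state is central.

What is left of C5-S9 and C2-O1 at that point? At 54% of the stretch of the path in which the bonds change the electronic energy at B3LYP-D3(BJ)/def2-SVP in the gas phase is 22.3 kcal/mol above the minimum at the reactant end of the path, with C5-S9 at 2.40 Å (bond order 0.33), C2-O1 at 1.91 Å (0.44).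

How high is the barrier? For this step the calculation finds a barrier in electronic energy above the minimum at the reactant end of the path at B3LYP-D3(BJ)/def2-SVP in the gas phase that comes to 22.3 kcal/mol. Beside it stands a barrier in electronic energy above the minimum at the reactant end of the path at ωB97M-V/def2-TZVP//B3LYP-D3(BJ)/def2-SVP in the gas phase that comes to 28.5 kcal/mol. The path has a single stage.

How far apart do the atoms of C5-S9 and C2-O1 stand near the close of the stretch in which these bonds change? At 98% of the stretch of the path in which the bonds change the electronic energy at B3LYP-D3(BJ)/def2-SVP in the gas phase is 12.7 kcal/mol above the minimum at the reactant end of the path, with C5-S9 at 2.74 Å (bond order 0.08), C2-O1 at 2.59 Å (0.05). At 98% of that stretch the path is not yet at its end: the energy there lies 3.5 kcal/mol above the minimum at the product end of the path. The step carries a reaction energy of 9.2 kcal/mol in electronic energy between the minima at the two ends of the path at B3LYP-D3(BJ)/def2-SVP in the gas phase.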